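Structures first. In `c1ccc([C:9]2=[CH:1][CH:3]=[CH:7]CC2)cc1` the phenyl group sits on C9, and C9 is double-bonded to C1. The other double bond joins C3 and C7, and C7 bears one hydrogen and a ring methylene. The ring has six carbons. In `N#C[C:5]#[CH:6]` the cyano group sits on C5, and C6 at the other end of the alkyne bears one hydrogen.

The reaction as drawn: `c1ccc([C:9]2=[CH:1][CH:3]=[CH:7]CC2)cc1.N#C[C:5]#[CH:6]>>N#C[C:5]1=[CH:6][C@@:9]2(c3ccccc3)CC[C@@H:7]1[CH:3]=[CH:1]2`.

As drawn, from left to right, this step is a Diels-Alder reaction with an alkyne as the dienophile.

Two bonds form, C7-C5 and C9-C6. C3-C1 rises to a double bond, and C7-C3 and C1-C9 drop to a single bond. C5-C6 is drawn triple on the left and double on the right. At the transition state the reacting atoms form a ring of six atoms.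

The forecaster reasoned that the ring would hold the diene in the reactive geometry. It thought the cyano alkyne would be a good partner for a diene with a phenyl group pushing electron density toward its ends. The forecaster judged that the drawn pairing would join the polarized ends in the less favorable way. It expected the phenyl-bearing end to prefer the cyano carbon. Some cost was also expected at C9 with its ring and phenyl substituents. The forecaster concluded that these points should put the barrier a little above that of the other pairing.

For the reaction energy, the forecaster reasoned that the pi bonds given up and the two new sigma bonds should make the step strongly downhill. It expected the lost conjugation between the phenyl ring and the diene to offset part of that gain, and it expected the bicyclic cage to do the same.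

Time to put energies on this: here the level is ωB97M-V/def2-TZVP//B3LYP-D3(BJ)/def2-SVP in the gas phase, energies are told in electronic energy and a barrier is measured from the separated molecules, save where something else is named.

The step has to clear a barrier of 19.5 kcal/mol above the separated molecules, in electronic energy at ωB97M-V/def2-TZVP//B3LYP-D3(BJ)/def2-SVP in the gas phase. For the height of that climb, the blind forecast of 21.0 kcal/mol for the barrier in electronic energy above the separated molecules at ωB97M-V/def2-TZVP//B3LYP-D3(BJ)/def2-SVP in the gas phase was 1.5 kcal/mol too high, which counts as a hit.

Zero-point energy is the vibrational energy a molecule keeps even at absolute zero. With that term included, the step has a barrier of 20.4 kcal/mol above the separated molecules, in electronic energy with zero-point energy at ωB97M-V/def2-TZVP//B3LYP-D3(BJ)/def2-SVP in the gas phase. The barrier, counted from the separated molecules, moves by 0.9 kcal/mol when electronic energy with zero-point energy takes the place of electronic energy at B3LYP-D3(BJ)/def2-SVP in the gas phase: the two values count as about the same.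

Enthalpy comes next, with a barrier of 19.8 kcal/mol above the separated molecules, in enthalpy at ωB97M-V/def2-TZVP//B3LYP-D3(BJ)/def2-SVP in the gas phase. The barrier, counted from the separated molecules, moves by 0.3 kcal/mol when enthalpy takes the place of electronic energy at B3LYP-D3(BJ)/def2-SVP in the gas phase: the two values count as about the same.

Free energy is the next kind, and here the saddle point stands at a barrier of 31.8 kcal/mol above the separated molecules, in free energy (harmonic, 1 atm) at ωB97M-V/def2-TZVP//B3LYP-D3(BJ)/def2-SVP in the gas phase. The barrier, counted from the separated molecules, rises by 12.3 kcal/mol when free energy (harmonic, 1 atm) takes the place of electronic energy at B3LYP-D3(BJ)/def2-SVP in the gas phase.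

Treating the low modes after Grimme gives a barrier of 32.3 kcal/mol above the separated molecules, in free energy (low modes after Grimme, 1 atm) at ωB97M-V/def2-TZVP//B3LYP-D3(BJ)/def2-SVP in the gas phase.

The standard state is the last thing to change. The harmonic treatment then gives a barrier of 29.9 kcal/mol above the separated molecules, in free energy (harmonic, 1 M) at ωB97M-V/def2-TZVP//B3LYP-D3(BJ)/def2-SVP in the gas phase, and the Grimme treatment gives a barrier of 30.4 kcal/mol above the separated molecules, in free energy (low modes after Grimme, 1 M) at ωB97M-V/def2-TZVP//B3LYP-D3(BJ)/def2-SVP in the gas phase.

Now where the step leads. The step has a reaction energy that comes to -48.2 kcal/mol between the minima at the two ends of the path, in electronic energy at ωB97M-V/def2-TZVP//B3LYP-D3(BJ)/def2-SVP in the gas phase. The path also shows a reaction energy that comes to -43.2 kcal/mol between the minima at the two ends of the path, in electronic energy at B3LYP-D3(BJ)/def2-SVP in the gas phase. The two sides give a reaction energy that comes to -53.2 kcal/mol between the separate, relaxed molecules of the two sides, in electronic energy at ωB97M-V/def2-TZVP//B3LYP-D3(BJ)/def2-SVP in the gas phase. The blind forecast of -42.0 kcal/mol for the reaction energy in electronic energy between the separate, relaxed molecules of the two sides at ωB97M-V/def2-TZVP//B3LYP-D3(BJ)/def2-SVP in the gas phase was 11.2 kcal/mol too high.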